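`[CH:3]#[N+:6][O-:4].CO[C:2]1=[CH:8]CCCC1>>CO[C@:2]12CCCC[C@H:8]1[CH:3]=[N:6][O:4]2`

`[CH:3]#[N+:6][O-:4].CC(=O)[C:2]1=[CH:8]CCCC1>>CC(=O)[C@@:2]12CCCC[C@@H:8]1[CH:3]=[N:6][O:4]2`

The two reactions shown share their class: either one, taken from left to right as drawn, is a 1,3-dipolar cycloaddition of a nitrile oxide to an alkene.

One group separates the two reactions: the substituent on C2, a methoxy group in the methoxy member and an acetyl group in the acetyl member. The left-hand side of each reaction holds two molecules. One is the nitrile oxide, a chain of the three atoms C3, N6 and O4, with C3 triply bonded to N6, a formal positive charge on N6 and a formal negative charge on O4. The other is a six-membered carbocycle with one double bond, C8-C2. The right-hand side holds one molecule, in which a new five-membered ring is fused to the six-membered ring. In both members two bonds form: C3-C8 and O4-C2. C8-C2 drops to a single bond, and C3-N6 drops to a double bond. The formal charges on N6 and O4 are gone. The changed group sits directly on C2, an atom whose bonds change, on both sides: on the left on a carbon of the double bond, on the right on a carbon of the ring fusion, which is bonded to O4. The methoxy group is attached to C2 through its oxygen, the acetyl group through its carbonyl carbon.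

The same structures, those optimised in the gas phase, are used in both media; lower means more negative or less positive, and a lower member is named only where the two differ by more than 1.0 kcal/mol; right-hand side less left-hand side, taken between the separate, relaxed molecules of the two sides: that is either member's reaction energy; the reaction energies compared are electronic ones, from the single level B3LYP-D3(BJ)/def2-SVP. The methoxy member has a reaction energy of -44.3 kcal/mol in the gas phase, the acetyl member one of -40.0 kcal/mol, so that the methoxy member lies 4.3 kcal/mol lower. In a conductor-like polarizable continuum model of toluene the methoxy member shows a reaction energy of -44.2 kcal/mol, the acetyl member one of -39.2 kcal/mol; the methoxy member's reaction energy is the lower of the two, by 5.0 kcal/mol. On paper, the acetyl member's reaction forwards and the methoxy member's backwards add up to an exchange, whose energy is the acetyl member's reaction energy less the methoxy member's. On going from the gas phase to the conductor-like model of toluene the reaction energy of the methoxy member shifts by +0.1 kcal/mol, the one of the acetyl member by +0.8 kcal/mol; that takes the difference from +4.3 kcal/mol to +5.0 kcal/mol: a change of 0.7 kcal/mol. In this class, where 865 pairs of 961 reactions are counted, the median shift of a reaction energy is 0.4 kcal/mol in size, the median change of a difference 0.3 kcal/mol; eight in ten differences change by 0.7 kcal/mol or less; for the 624 pairs that can be ranked in the gas phase, the ranking in the conductor-like model of toluene is the same in 589, reversed in none and too close to call in 35; this pair is part of that count. Given a further pair from this class, estimate the difference in the conductor-like model of toluene by the one in the gas phase; eight times out of ten the two lie within 0.7 kcal/mol; of the 624 ranked pairs the ranking survives in 589; single reaction energies are shifted more, but less than twice as much: 0.4 kcal/mol against 0.3 kcal/mol in the median; the 0.7 kcal/mol reflects how the differences scatter, not how accurate the continuum model is. Carried over unchanged, this pair's difference would be off by 0.7 kcal/mol, within the 0.7 kcal/mol allowed; in the gas phase as in the conductor-like model of toluene, the lower reaction energy belongs to the methoxy member.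

How often such an estimate holds was counted on some computed cases of the class; for further cases it may hold less often.

With the geometries unchanged, a better level, ωB97M-V/def2-TZVP, gives gas-phase reaction energies of -51.8 kcal/mol for the methoxy member and -47.6 kcal/mol for the acetyl member.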